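The forecaster could see the two drawn structures, the list of bonds that change, and the level and medium of the question; it could see no energy, no length and no bond order. The reactant `O[CH:3]([OH:5])[N:7]1C[O:2]1` has a ring of three atoms built from N7, O2 and a methylene carbon. Outside that ring, N7 carries the carbon C3, and C3 bears one hydrogen and two hydroxyl groups, one of them with the oxygen O5. The product `O[CH:3]1[O:2]C[N:7]1[OH:5]` has a ring that runs from C3 through O2 and the methylene carbon to N7 and back to C3, and the hydroxyl group of O5 now stands on N7. Four bonds change. N7-O2 breaks and C3-O5 breaks. N7-O5 forms and C3-O2 forms. The two oxygen atoms thus change places between the carbon and the nitrogen, and C3, O5, N7 and O2 are the atoms on which everything happens.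

From these structures the forecaster reasoned that all four changes would happen in one cyclic event. It reasoned that the second hydroxyl group and the nitrogen lone pair could feed electron density into C3 as O5 departs, so that the loosening of this bond should come cheaply. The forecaster thought that the bond between nitrogen and oxygen in the small ring would be weak and would cost little to stretch. Against this, the forecaster argued that an exchange over four centres should demand a heavy distortion, and that the gain from opening the small ring would be only partial. The barrier was expected to reflect both sides of this account. At C3 the forecaster judged breaking and making to be in balance, with the breaking bond expected to be somewhat less extended than the forming one. The saddle point was therefore expected to lie centrally between the two minima.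

The optimised saddle point has the four reacting atoms in a ring of four, and the path runs in one stage. It carries a single imaginary frequency of 590i cm-1. The geometry at C3 comes next. The departing hydroxyl oxygen starts with C3-O5 measuring 1.40 Å at the reactant end of the path, and the saddle point has C3-O5 measuring 1.91 Å at the transition state. The forecast of 1.90 Å for C3-O5 was 0.01 Å too short, which counts as a hit. The other oxygen approaches the same carbon, and the optimised structure has C3-O2 measuring 2.30 Å, against C3-O2 measuring 1.44 Å at the product end of the path. On this distance, the blind forecast of 2.00 Å for C3-O2 at the transition state was 0.30 Å too short. At the nitrogen, the structure shows N7-O2 measuring 2.03 Å and N7-O5 measuring 1.75 Å.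

How far has each bond come at this point? For this question, bond orders are Wiberg bond orders in the IAO basis and charges are IAO charges, at B3LYP-D3(BJ)/def2-SVP. For the two breaking bonds, N7-O2 stands at 74% of its change in bond order at the transition state, and C3-O5 stands at 67% of its change in bond order. For the two forming bonds, N7-O5 stands at 56% of its change in bond order, whereas C3-O2 stands at 14% of its change in bond order. The bond orders say the same of the forming pair: the bond order of N7-O5 at the transition state, 0.58, is larger than that of C3-O2, 0.14. Along the whole path, along the path C3-O5 changes before C3-O2, and along the path N7-O2 changes before C3-O2. At C3, breaking thus runs ahead of making, whereas the forecaster had expected the two to be in balance. The ring oxygen that is released from the nitrogen carries -0.32 e on O2 at the reactant end of the path and -0.56 e on O2 at the transition state, while the carbon has 0.38 e on C3 at the reactant end of the path and 0.39 e on C3 at the transition state. The calculation assigns the step a synchronicity of 0.76 at the transition state. Over all four bonds, the four forming and breaking bonds have made 53% of their change in bond order on average at the transition state. As to the place of the saddle point between the minima, the blind forecast that the transition state would be central holds: the transition state is central.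

The energies remain. By convention, what follows is electronic energy at ωB97M-V/def2-TZVP on geometries from B3LYP-D3(BJ)/def2-SVP in the gas phase wherever nothing else is named, with each barrier counted from the minimum at the reactant end of the path. The two minima are linked by a reaction energy in electronic energy between the minima at the two ends of the path at ωB97M-V/def2-TZVP//B3LYP-D3(BJ)/def2-SVP in the gas phase that comes to -2.2 kcal/mol. The height of the saddle point depends on the functional: the geometry level itself yields a 53.3 kcal/mol barrier in electronic energy above the minimum at the reactant end of the path at B3LYP-D3(BJ)/def2-SVP in the gas phase. A second functional on the same geometries yields a 67.1 kcal/mol barrier in electronic energy above the minimum at the reactant end of the path at M06-2X/def2-TZVP//B3LYP-D3(BJ)/def2-SVP in the gas phase. The reference functional of this account places between them a 60.3 kcal/mol barrier in electronic energy above the minimum at the reactant end of the path at ωB97M-V/def2-TZVP//B3LYP-D3(BJ)/def2-SVP in the gas phase. The blind forecast of 38.0 kcal/mol for the barrier in electronic energy above the minimum at the reactant end of the path at ωB97M-V/def2-TZVP//B3LYP-D3(BJ)/def2-SVP in the gas phase was 22.3 kcal/mol too low.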